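Notes to self, groups first. In `COC(=O)[C:3]#[N+:9][S-:1]` C3 carries the ester group and is triply bonded to N9, which bears a formal positive charge, and S1 on the far side of N9 bears a formal negative charge. In `C[C:5](C)=[CH:2]CC#N` C5 carries two methyl groups, while C2 carries one hydrogen and the cyanomethyl group, with the cyano group one carbon away from C2.

The whole step as drawn: `COC(=O)[C:3]#[N+:9][S-:1].C[C:5](C)=[CH:2]CC#N>>COC(=O)[C:3]1=[N:9][S:1][C@@H:2](CC#N)[C:5]1(C)C`.

The step drawn here, read from left to right, is a 1,3-dipolar cycloaddition of a nitrile sulfide to an alkene.

Two bonds form, C3-C5 and S1-C2, and C5-C2 drops to a single bond while C3-N9 drops to a double bond. The product holds a five-membered ring.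

What would one expect from these structures alone? The forecaster reasoned that the ester group on C3 would pull electron density out of the dipole and lower its empty orbital. The filled alkene pi orbital should then donate into that orbital. The forecaster judged the trisubstituted double bond to be fairly electron-rich, so the pairing should be well matched. The forecaster expected the two methyl groups on C5 to cost something, but it judged that penalty to be limited. A barrier somewhat above that of a dipolarophile free of such methyl groups was expected. For the overall energy, the forecaster reasoned that sulfur makes weak pi bonds to nitrogen and carbon, so the dipole should be high in energy. Trading the pi bonds of the dipole and the alkene for two sigma bonds and a strong carbon-nitrogen double bond should make the step strongly exothermic. The forecaster expected the methyl groups on C5 to trim that release slightly.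

Now the height of the saddle point. Barriers are counted from the separated molecules; unless something else is named they are given in electronic energy, in the gas phase, at ωB97M-V/def2-TZVP//B3LYP-D3(BJ)/def2-SVP. The calculation arrives at a barrier of 10.0 kcal/mol in electronic energy above the separated molecules at ωB97M-V/def2-TZVP//B3LYP-D3(BJ)/def2-SVP in the gas phase.

The blind forecast of 14.0 kcal/mol for the barrier in electronic energy above the separated molecules at ωB97M-V/def2-TZVP//B3LYP-D3(BJ)/def2-SVP in the gas phase came out 4.0 kcal/mol too high.

That is only one way of quoting the same saddle point, so go up the ladder of energies. The next rung is a barrier of 11.1 kcal/mol in electronic energy with zero-point energy above the separated molecules at ωB97M-V/def2-TZVP//B3LYP-D3(BJ)/def2-SVP in the gas phase. The enthalpy of activation is the heat content of the saddle point minus that of the reactants, with zero-point and thermal energy included at constant pressure. This rung stands at a barrier of 10.6 kcal/mol in enthalpy above the separated molecules at ωB97M-V/def2-TZVP//B3LYP-D3(BJ)/def2-SVP in the gas phase. Going from electronic energy to enthalpy at B3LYP-D3(BJ)/def2-SVP in the gas phase moves the barrier, counted from the separated molecules, by 0.6 kcal/mol, which counts as about the same.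

Free energy comes next, with a barrier of 24.3 kcal/mol in free energy (harmonic, 1 atm) above the separated molecules at ωB97M-V/def2-TZVP//B3LYP-D3(BJ)/def2-SVP in the gas phase. Going from electronic energy to free energy (harmonic, 1 atm) at B3LYP-D3(BJ)/def2-SVP in the gas phase raises the barrier, counted from the separated molecules, by 14.3 kcal/mol. Treating the low modes brings a barrier of 25.1 kcal/mol in free energy (low modes after Grimme, 1 atm) above the separated molecules at ωB97M-V/def2-TZVP//B3LYP-D3(BJ)/def2-SVP in the gas phase. The standard state is the last knob, and it brings a barrier of 22.5 kcal/mol in free energy (harmonic, 1 M) above the separated molecules at ωB97M-V/def2-TZVP//B3LYP-D3(BJ)/def2-SVP in the gas phase. With both changes in place the ladder ends at a barrier of 23.2 kcal/mol in free energy (low modes after Grimme, 1 M) above the separated molecules at ωB97M-V/def2-TZVP//B3LYP-D3(BJ)/def2-SVP in the gas phase.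

Now where the step leads. The path closes with a -35.2 kcal/mol reaction energy in electronic energy between the minima at the two ends of the path at B3LYP-D3(BJ)/def2-SVP in the gas phase. It also shows a -47.7 kcal/mol reaction energy in electronic energy between the minima at the two ends of the path at ωB97M-V/def2-TZVP//B3LYP-D3(BJ)/def2-SVP in the gas phase. The two sides give a -56.4 kcal/mol reaction energy in electronic energy between the separate, relaxed molecules of the two sides at ωB97M-V/def2-TZVP//B3LYP-D3(BJ)/def2-SVP in the gas phase.

The blind forecast of -52.0 kcal/mol for the reaction energy in electronic energy between the separate, relaxed molecules of the two sides at ωB97M-V/def2-TZVP//B3LYP-D3(BJ)/def2-SVP in the gas phase came out 4.4 kcal/mol too high.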